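What could the forecaster see? It had the drawn structures and the bonds that change, and it had no energy and no length from the calculation. So what is drawn? The reaction is `c1(-c2ccc[c:7](n2)[Cl:6])nc(N)c2cc(Cc3ccccc3)sc2n1.[n-:2]1cccc1>>c1(N)c2c(nc(n1)-c1ccc[c:7](-[n:2]3cccc3)n1)sc(c2)Cc1ccccc1.[Cl-:6]`. The change drawn is an attack of an anionic nucleophile at a halogen-bearing aromatic carbon. In the substrate C7 carries Cl6 and stands next to a ring nitrogen. In the pyrrolide the negative charge is drawn on N2. C7-N2 forms and C7-Cl6 breaks. Chloride is the other product.

What can be reasoned from that drawing alone? The forecaster reasoned that the ring nitrogen next to C7 could take up negative charge. It thought the pyrrolide a weak nucleophile because its charge was spread over the ring. It reasoned that a weak nucleophile would need to come close before chloride was pushed out, so the forming bond C7-N2 should be fairly advanced at the transition state. The forecaster expected C7-Cl6 to be clearly stretched there as well. The forecaster judged that the charge would have to localise at C7 (a mistake, since such an attack passes it to the ring nitrogen, the ortho and para carbons and the leaving chloride) and that the attraction between the partners would be lost. It concluded that the loss of chloride should help and that the weak nucleophile would work against it.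

Each of these claims needs a number. What is the barrier? Barriers count from the complex of both partners, in gas-phase electronic energy. Behind structures and energies stands a neural network potential, OrbMol v2. This step has a barrier of 17.4 kcal/mol. The blind guess of 19.0 kcal/mol for the barrier was 1.6 kcal/mol too high. Overall the step comes with a reaction energy of -41.1 kcal/mol from the first minimum to the last, where the products remain together as one complex. One arrangement and conformer of the partners was followed, and a lower one is not ruled out.

The energies leave the geometry open, so the saddle point itself has to be examined. Wiberg bond orders and charges come from GFN2-xTB. What distance separates N2 from C7? The computed structure has C7-N2 at 2.05 Å in the transition structure. The guess of 1.80 Å for C7-N2 turned out 0.25 Å too short. How much bonding goes with that distance? The same structure shows C7-N2 with a bond order of 0.35. A distance means little without a yardstick, and here the yardstick is C7-N2 measuring 1.41 Å at the product end.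

What of the bond that must break? Its yardstick is C7-Cl6 measuring 1.76 Å at the reactant end. Beside that figure stand C7-Cl6 with a bond order of 0.90 in the transition state and C7-Cl6 measuring 1.79 Å in the transition structure. The forecast of 2.12 Å for C7-Cl6 proved 0.33 Å too long. The potential aims to copy ωB97M-V in def2-TZVPD. The energy of the saddle point was lowered by three tenths of a kcal/mol, to agree with DFT on like steps.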